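`N(c1n[cH:1][c:12](-[c:6]2[cH:2]cn[cH:11][c:14]2-[c:7]2[cH:9]ccc[c:10]2[CH:13](C)[CH3:4])s1)CCC`

An isopropyl group on the benzene ring and a thiazole ring on the pyridine ring flank the moving bond C14-C7 in this molecule: `N(c1n[cH:1][c:12](-[c:6]2[cH:2]cn[cH:11][c:14]2-[c:7]2[cH:9]ccc[c:10]2[CH:13](C)[CH3:4])s1)CCC`. The motion is the passage of two linked aromatic rings through one plane. Of the four atoms beside the axis, C10 bears a branched alkyl carbon, C9 bears a hydrogen, C6 bears an aryl ring and C11 bears a hydrogen. The thiazole ring joins the pyridine ring through the bond C12-C6 and carries a propylamino chain on the carbon between its nitrogen and its sulfur, while the isopropyl carbon C13 holds H13 and its methyl groups, C4 among them. The origin of both geometries and energies is a neural network potential, OrbMol v2.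

The forecaster read the system as a doubly ortho-substituted biaryl, with one bulky neighbour on each ring and only hydrogens on the remaining ortho positions. The forecaster took the flat passage with the bulky groups on opposite sides as the easier one, reasoning that the thiazole would press against the hydrogen on C9 and the isopropyl against the hydrogen on C11, with no direct bulky-against-bulky contact. The forecaster pictured the isopropyl turning H13 inward toward H11, keeping both methyl groups away from the passing ring, and the thiazole standing almost perpendicular to the pyridine ring, presenting its thin face to H9. The forecaster also anticipated both rings bending, the central bond stretching and the outer bonds splaying, and judged that the nitrogen beside C11 softened that side, as nothing buttressed H11. From this relief the forecaster placed the barrier near that of a doubly methylated biaryl, perhaps slightly above it for the branched isopropyl. For the start, the forecaster pictured strongly twisted rings stopping short of perpendicular, as a mild conjugative pull and face-to-edge contact between the thiazole and the benzene ring favoured a somewhat reduced angle.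

A complete answer now sets the computed path beside that forecast, taking geometry first and energy second. The angle between the two ring planes goes from about 70° at the start to 1° at the saddle point and to about 75° at the end. For the twist at the start the guess, 70°, equals what was computed. At the transition state C6 faces C9 and C11 faces C10, and at the saddle point the torsion C6-C14-C7-C10 comes to 180°. The passage with C6 facing C10 was not computed. The contacts come next, taken edge by edge. At the transition state, where C6 meets C9, C12···H9 is down to 2.11 Å, and on the edge where C11 faces C10, the closest contact at the transition state is H11···H13 at 1.74 Å. The side groups take part in the passage as well. A turn about C12-C6 comes with the motion, and C10-C13 turns as well on the way. The torsion C7-C10-C13-C4 is -96° in the transition state. The potential stands in for ωB97M-V in def2-TZVPD. The bond angle at C14 completes the geometry. The angle C11-C14-C7 is 120° at the start, 121° in the transition structure and 119° at the end.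

The energy follows. Counting starts at the starting form, with gas-phase electronic energy. The turn costs a barrier of 22.4 kcal/mol. The barrier is that of a single starting conformer. Counted from the start, the final form is 1.5 kcal/mol higher, and the final form faces a return barrier of 20.9 kcal/mol. The guess for the barrier, 19.0 kcal/mol, proved 3.4 kcal/mol too low.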